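Look with me at what sits on the reacting atoms in `COCc1ccc([C:7]#[N+:1][S-:2])cc1.C[CH:6]=[CH2:3]>>COCc1ccc([C:7]2=[N:1][S:2][CH2:3][C@@H:6]2C)cc1`. C7 carries an aromatic ring, and the methoxymethyl group stands para to C7 on that ring. N1 lies between C7 and S2; as drawn, N1 bears the formal positive charge and S2 the formal negative one. On the other partner, C6 carries the methyl group and C3 is the methylene end.

What has to happen? Two bonds form: C7-C6 and S2-C3. C6-C3 drops to a single bond, and C7-N1 drops from a triple to a double bond. The product as drawn holds a five-membered ring with the methyl group on it. As drawn, from left to right, this step is a 1,3-dipolar cycloaddition of a nitrile sulfide to an alkene.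

Now you can ask two things. How high is the saddle point on this path? And when you say "the barrier", which number do you mean? Let us take one kind of energy at a time.

For our starting point, the level is ωB97M-V/def2-TZVP//B3LYP-D3(BJ)/def2-SVP in the gas phase and the energies are given in electronic energy, unless something else is named; a barrier is counted from the separated molecules. On that footing, the step has a barrier in electronic energy above the separated molecules at ωB97M-V/def2-TZVP//B3LYP-D3(BJ)/def2-SVP in the gas phase that comes to 10.8 kcal/mol.

What comes in first? Here you meet a barrier in electronic energy with zero-point energy above the separated molecules at ωB97M-V/def2-TZVP//B3LYP-D3(BJ)/def2-SVP in the gas phase that comes to 11.8 kcal/mol. Taken as a shift, going from electronic energy to electronic energy with zero-point energy at B3LYP-D3(BJ)/def2-SVP in the gas phase raises the barrier, counted from the separated molecules, by 1.1 kcal/mol.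

And enthalpy? The enthalpy of activation is the heat content of the saddle point minus that of the separated molecules, with the vibrational, rotational and translational energy at the chosen temperature included. For this step you find a barrier in enthalpy above the separated molecules at ωB97M-V/def2-TZVP//B3LYP-D3(BJ)/def2-SVP in the gas phase that comes to 11.3 kcal/mol. As a shift, going from electronic energy to enthalpy at B3LYP-D3(BJ)/def2-SVP in the gas phase moves the barrier, counted from the separated molecules, by 0.5 kcal/mol, which counts as about the same.

Now free energy. Here the step has a barrier in free energy (harmonic, 1 atm) above the separated molecules at ωB97M-V/def2-TZVP//B3LYP-D3(BJ)/def2-SVP in the gas phase that comes to 24.1 kcal/mol. Seen as a shift, going from electronic energy to free energy (harmonic, 1 atm) at B3LYP-D3(BJ)/def2-SVP in the gas phase raises the barrier, counted from the separated molecules, by 13.4 kcal/mol.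

What about the low vibrational modes? Their other treatment brings a barrier in free energy (low modes after Grimme, 1 atm) above the separated molecules at ωB97M-V/def2-TZVP//B3LYP-D3(BJ)/def2-SVP in the gas phase that comes to 24.6 kcal/mol. In shift form, going from electronic energy to free energy (low modes after Grimme, 1 atm) at B3LYP-D3(BJ)/def2-SVP in the gas phase raises the barrier, counted from the separated molecules, by 13.9 kcal/mol.

One setting is left, the standard state. Switch it and you meet a barrier in free energy (harmonic, 1 M) above the separated molecules at ωB97M-V/def2-TZVP//B3LYP-D3(BJ)/def2-SVP in the gas phase that comes to 22.2 kcal/mol. Keep that standard state and take the other treatment of the low modes, and you meet a barrier in free energy (low modes after Grimme, 1 M) above the separated molecules at ωB97M-V/def2-TZVP//B3LYP-D3(BJ)/def2-SVP in the gas phase that comes to 22.7 kcal/mol.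

So where does the step lead? The step shows a -36.4 kcal/mol reaction energy in electronic energy between the minima at the two ends of the path at B3LYP-D3(BJ)/def2-SVP in the gas phase. The path shows a -46.1 kcal/mol reaction energy in electronic energy between the minima at the two ends of the path at ωB97M-V/def2-TZVP//B3LYP-D3(BJ)/def2-SVP in the gas phase.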